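The ring of atoms in which the bonds change has five members at the saddle point, and the reaction as drawn names them: `CN(C)C(=O)[CH:4]=[N+:6]=[N-:9].NC(=O)[CH:5]=[CH2:7]>>CN(C)C(=O)[C@@H:4]1[N:6]=[N:9][CH2:7][C@@H:5]1C(N)=O`. The step drawn here, read from left to right, is a 1,3-dipolar cycloaddition of a diazo compound to an alkene.

Which atoms does each molecule bring? The diazo compound `CN(C)C(=O)[CH:4]=[N+:6]=[N-:9]` brings three in a row: C4, N6 and N9. C4 is the diazo carbon, N6 carries the formal positive charge, and N9, at the end of the chain, carries the formal negative charge. The alkene `NC(=O)[CH:5]=[CH2:7]` brings two, C5 and C7, joined by the double bond.

What sits on these atoms? C4 bears one hydrogen and the carbonyl carbon of a dimethylamide group. C5 bears one hydrogen and the carbonyl carbon of a primary amide group. C7 is a methylene end with two hydrogens and no other substituent. N6 and N9 carry no group at all. Each molecule thus has an amide group on one reacting carbon, and C4 and C5 are those two carbons.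

Which bonds form? Two do. C4-C5 forms between the two carbons that carry the amide groups. N9-C7 forms between the end nitrogen and the methylene end.

What happens to the bonds already there? C4-N6 drops to a single bond. C5-C7 drops to a single bond. N6-N9 is drawn as a double bond on both sides of the arrow. The formal charges on N6 and N9 are gone from the drawn product.

What stands at the end of the step? The product `CN(C)C(=O)[C@@H:4]1[N:6]=[N:9][CH2:7][C@@H:5]1C(N)=O` is a closed ring that runs from C4 through N6, N9, C7 and C5 back to C4. Its nitrogen-nitrogen double bond lies between C4 and C7. C4 keeps the dimethylamide group, C5 keeps the primary amide group, and each keeps its one hydrogen. Both are drawn as stereocentres, and they are neighbours in the ring. C7 remains a methylene group, now bonded to N9.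

Energies are electronic, at B3LYP-D3(BJ)/def2-SVP in the gas phase, counted from the complex of the two partners; how far a bond has come means the share made of its change in Wiberg bond order between the path's two ends. 17.3 kcal/mol up to the saddle point, -21.3 kcal/mol from end to end of the path. At the saddle point C4-C5 measures 2.28 Å (bond order 0.32) and N9-C7 measures 2.11 Å (bond order 0.39). On the mean the two forming bonds have come 37% of their way at the saddle point; the 657 steps of its class computed alike show a median of 34%, eight of ten between 27% and 39%: this step lies inside that span. Up to a reaction energy of -23.3 kcal/mol, their median, these steps make up the more downhill half, with saddle points at a median of 32%; the other half at 37%: in this class the bonds have come less far at the saddle points of the more downhill steps; this step is of the less downhill half. Three classes, computed alike and ordered by their median reaction energies, each with that median and, behind it, the median of how far the bonds have come at its saddle points: 120 steps of the kind an epoxidation of an alkene by a peracid (the Prilezhaev reaction): -52.6 kcal/mol, 28%; this step's own class, 657 steps: -23.3 kcal/mol, 34%; 73 steps of the kind a 1,5-shift of an acyl group between the two oxygens of an enol ester of a 1,3-dicarbonyl compound: +0.3 kcal/mol, 50%. At the more reliable ωB97M-V/def2-TZVP the median reaction energy for this step's class would be about -31 kcal/mol in place of -23.3 kcal/mol.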